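I start with what is drawn. One reactant is `CC(=O)[C:8]#[N+:6][N-:1]C`. C8 carries an acetyl group and is triply bonded to N6. N6 bears the positive formal charge. N1 bears the negative one and holds a methyl group. The other reactant is `N#C/[CH:7]=[CH:3]\C#N`. C7 and C3 are joined by a double bond, and each holds one cyano group and one hydrogen.

Now the product, `CC(=O)[C:8]1=[N:6][N:1](C)[C@@H:3](C#N)[C@H:7]1C#N`. C8 is bonded to C7. N1 is bonded to C3. So C8-C7 forms and N1-C3 forms, and a ring closes. I count its members: C8, N6, N1, C3, C7. Five atoms. C7-C3 drops to a single bond. C8-N6 is drawn double in the product.

That settles the connectivity. What is open? How high is the saddle point? And counted from where? Two molecules come in, and they can meet in a complex on the way. That gives me two starting points for the same climb.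

I fix the convention: energies are given in electronic energy at ωB97M-V/def2-TZVP//B3LYP-D3(BJ)/def2-SVP in the gas phase, unless something else is named, and a barrier is counted from the separated molecules.

I take the separated molecules as zero. There the calculation finds a -0.6 kcal/mol barrier in electronic energy above the separated molecules at ωB97M-V/def2-TZVP//B3LYP-D3(BJ)/def2-SVP in the gas phase.

Next zero, same saddle point. From the complex the computed value is a 9.7 kcal/mol barrier in electronic energy above the complex of the two partners at ωB97M-V/def2-TZVP//B3LYP-D3(BJ)/def2-SVP in the gas phase.

How far apart do the two zeros lie at the level of the geometry itself? Here counted from the complex of the two partners the barrier in electronic energy at B3LYP-D3(BJ)/def2-SVP in the gas phase is 12.8 kcal/mol higher than counted from the separated molecules. The depth of the complex is no sharp number here: in a double-zeta basis close partners borrow each other's basis functions, and that lowers both the complex and the transition state by a few kcal/mol against the separated molecules.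

Now I keep the geometries and change the level only. What does each one give? Side by side, the barrier in electronic energy above the separated molecules in the gas phase, always with the saddle point and the minima on both sides as optimised at B3LYP-D3(BJ)/def2-SVP, comes to -5.1 kcal/mol at B3LYP-D3(BJ)/def2-SVP, -1.7 kcal/mol at B3LYP-D3(BJ)/def2-TZVP, -6.0 kcal/mol at PBE0-D3(BJ)/def2-SVP, -0.4 kcal/mol at ωB97X-D/6-311+G(d,p) and -0.6 kcal/mol at ωB97M-V/def2-TZVP.

I go through the shifts against the geometry's own level, one at a time. With the other functional in the same basis, going from B3LYP-D3(BJ)/def2-SVP to PBE0-D3(BJ)/def2-SVP//B3LYP-D3(BJ)/def2-SVP, in electronic energy in the gas phase, moves the barrier, counted from the separated molecules, by 0.9 kcal/mol, which counts as about the same.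

For the change of basis alone, going from B3LYP-D3(BJ)/def2-SVP to B3LYP-D3(BJ)/def2-TZVP//B3LYP-D3(BJ)/def2-SVP, in electronic energy in the gas phase, raises the barrier, counted from the separated molecules, by 3.4 kcal/mol.

As for the remaining shift, going from B3LYP-D3(BJ)/def2-SVP to ωB97X-D/6-311+G(d,p)//B3LYP-D3(BJ)/def2-SVP, in electronic energy in the gas phase, raises the barrier, counted from the separated molecules, by 4.7 kcal/mol.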